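In `C[N+:9](C)([CH2:7][CH3:4])[CH-:2][c:8]1ccc(C#N)cc1>>[CH2:4]=[CH2:7].C[N:9](C)[CH2:2][c:8]1ccc(C#N)cc1` the positively charged nitrogen N9 carries two methyl groups and an ethyl group, and its fourth neighbour is the negatively charged carbon C2. C2 bears one hydrogen and is joined through C8 to a benzene ring with a cyano group on the ring carbon opposite C8. The ethyl group is attached to N9 through its methylene carbon C7, and its methyl carbon C4 carries H4, one of three hydrogens there. The step drawn here, read from left to right, is an alpha',beta elimination of a free ammonium ylide over five centres, the ylide carbon taking the beta hydrogen, giving an alkene and a tertiary amine. The reactant is one neutral molecule holding both formal charges, on neighbouring atoms, and the reacting atoms are N9, C7, C4, H4 and C2. The C4-H4 bond breaks and the new C2-H4 bond forms, which hands H4 from the ethyl group to the ylide carbon. The C7-N9 bond breaks as well. C4-C7 rises to a double bond, and that pair of carbons leaves as ethene, `[CH2:4]=[CH2:7]`. The other product, `C[N:9](C)[CH2:2][c:8]1ccc(C#N)cc1`, is a neutral tertiary amine: uncharged N9 bears C2 as a benzylic methylene carbon, with the former H4 as its new second hydrogen. Both barriers start from the reactant at its lowest located minimum; B3LYP-D3(BJ)/def2-SVP, gas phase, is the level of geometries, harmonic frequencies and energies alike; in this class one molecule passes through the saddle point. Vibrations keep half a quantum each even at absolute zero: the zero-point energy; its change on the way to the saddle point goes into the barrier. This step's barrier goes from 13.2 kcal/mol in electronic energy to 9.2 kcal/mol with zero-point energy: by -4.0 kcal/mol. 35 steps counted for the class: a median correction of -3.2 kcal/mol, four in five between -4.0 kcal/mol and -1.6 kcal/mol; this step's correction lies at the lower end of that range. On a further step of the class take 3.2 kcal/mol off the electronic barrier and keep a margin of 1.6 kcal/mol: that held in at least four of five counted steps. Tried on this step: 13.2 kcal/mol with 3.2 kcal/mol taken off comes to 10.0 kcal/mol; the calculation gives 9.2 kcal/mol: 0.8 kcal/mol off, inside the margin. With the geometries unchanged, a better level, ωB97M-V/def2-TZVP, gives this step an electronic barrier of 22.3 kcal/mol.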